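`FC(F)(F)c1cccc(/[CH:8]=[CH:9]/[CH2:2][Si:1](F)(F)F)c1>>FC(F)(F)c1cccc([C@@H:8]([CH:9]=[CH2:2])[Si:1](F)(F)F)c1`

`N#C/[CH:8]=[CH:9]/[CH2:2][Si:1](F)(F)F>>N#C[C@@H:8]([CH:9]=[CH2:2])[Si:1](F)(F)F`

The pair shown is made of two reactions of a single class: from left to right as drawn, a 1,3-silyl shift of an allylsilane each time.

The single change between the two structures is the group on C8: the 3-(trifluoromethyl)phenyl member has a benzene ring there, attached through a ring carbon, and the cyano member has a cyano group, attached through its carbon. The trifluoromethyl group of the ring stands further off, meta to the attachment carbon. On the left-hand side of each reaction stands the allylsilane: Si1, which carries three fluorines, is bonded to the methylene carbon C2, C2 to C9 by a single bond, and C9 to C8 by a double bond. On the right-hand side stands an isomer of it, in which C8 is a stereocentre and C2 is the terminal carbon of a vinyl group. The right-hand side of both reactions has the new bond Si1-C8, and Si1-C2 is gone. C2-C9 rises to a double bond, and C9-C8 drops to a single bond. The varied group stands directly on C8 on both sides, and C8 is an atom whose bonds change. On the left-hand side C8 is the alkene carbon that is not bonded to C2. On the right-hand side C8 bears silicon and is bonded to the vinyl group through C9.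

Only the medium changes; the reaction energies stay electronic and at B3LYP-D3(BJ)/def2-SVP; in the solvent model no structure is relaxed again: reactants and products stand as optimised in the gas phase; lower means further towards the negative; at 1.0 kcal/mol or less apart, two reaction energies are too close to call; a reaction energy is, for both members, the difference between the reactant and the product, each at its lowest located minimum, left-hand side subtracted from right-hand side. In the gas phase, 6.0 kcal/mol is computed as the reaction energy of the 3-(trifluoromethyl)phenyl member, 7.3 kcal/mol as that of the cyano member; the two differ by 1.3 kcal/mol, with the 3-(trifluoromethyl)phenyl member the lower. For the reaction energy in a conductor-like polarizable continuum model of toluene the calculation returns 6.5 kcal/mol for the 3-(trifluoromethyl)phenyl member and 8.2 kcal/mol for the cyano member: the 3-(trifluoromethyl)phenyl member is lower in reaction energy by 1.7 kcal/mol. Run the cyano member's reaction forwards and the 3-(trifluoromethyl)phenyl member's backwards, on paper: the energy of that exchange is the cyano member's reaction energy less the 3-(trifluoromethyl)phenyl member's. The step from the gas phase to the conductor-like model of toluene changes the reaction energy of the 3-(trifluoromethyl)phenyl member by +0.5 kcal/mol and that of the cyano member by +0.9 kcal/mol; the difference reads +1.3 kcal/mol in the gas phase and +1.7 kcal/mol in the conductor-like model of toluene and so changes by 0.4 kcal/mol. From 183 reactions of this class 241 pairs were formed and counted: one reaction energy shifts by 0.1 kcal/mol and a pair's difference by 0.1 kcal/mol (median sizes); in eight pairs out of ten the difference changes by 0.3 kcal/mol at most; a lower member is named in the gas phase in 133 pairs; in the conductor-like model of toluene that member stays lower in 127, gives way in none, and the call is too close in 6; this pair is part of that count. In the case of one more pair from this class, carry the difference in the gas phase over unchanged; eight times out of ten the difference in the conductor-like model of toluene lies within 0.3 kcal/mol of that; the lower member stays the lower in 127 of 133 pairs that can be ranked; in this class one reaction energy alone shifts no more than a difference changes: 0.1 kcal/mol against 0.1 kcal/mol in the median; whether the continuum model is right in itself, these counts do not say. Carried over unchanged, this pair's difference would be off by 0.4 kcal/mol, outside the 0.3 kcal/mol allowed; the 3-(trifluoromethyl)phenyl member stays the lower member, in the gas phase and in the conductor-like model of toluene.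

How often such an estimate holds was counted on some computed cases of the class; for further cases it may hold less often.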